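For the step `O=[N+]([O-])c1ccc([C@@:9]2(C(F)(F)F)[CH2:3][C:7](=O)[O:6]2)cc1>>O=[C:7]=[CH2:3].O=[N+]([O-])c1ccc([C:9](C(F)(F)F)=[O:6])cc1`, state how high the barrier is at each level of theory applied to its saddle point, and what each level does to that barrier.

Two bonds have to break, C3-C9 and O6-C7, and no bond has to be made between atoms that were apart. C3-C7 rises to a double bond. C9-O6 rises to a double bond. These four bonds make up the four-membered ring of the reactant `O=[C:7]1[CH2:3][C@@:9](c2ccc([N+](=O)[O-])cc2)(C(F)(F)F)[O:6]1`, whose atoms are C9, C3, C7 and O6. C9 carries the trifluoromethyl group and the para-nitrophenyl ring, C3 is a methylene carbon, and C7 is the carbonyl carbon of the ring. The trifluoromethyl group and the nitro group keep all their bonds. C3 and C7 leave with the carbonyl oxygen as `C=C=O`, while C9 and O6 stay with both groups in `O=C(c1ccc([N+](=O)[O-])cc1)C(F)(F)F`.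

As drawn, from left to right, this step is a [2+2] cycloreversion of a beta-lactone to a ketene and a carbonyl compound.

The saddle point and the minima on both sides were optimised at B3LYP-D3(BJ)/def2-SVP, and every other level is a single point on those geometries. Three questions are open. What does each of the two other levels do to the barrier? How high is the barrier at each level? What is the energy between the separate molecules of the two sides?

What follows is electronic energy at B3LYP-D3(BJ)/def2-SVP in the gas phase wherever nothing else is named, with each barrier counted from the reactant at its lowest located minimum.

Take the shifts in turn, starting with B3LYP/6-31G(d). Set against B3LYP-D3(BJ)/def2-SVP, B3LYP/6-31G(d)//B3LYP-D3(BJ)/def2-SVP moves the barrier, counted from the reactant at its lowest located minimum, by 0.1 kcal/mol, which counts as about the same, both in electronic energy in the gas phase. The remaining level carries another functional and another basis set. Set against B3LYP-D3(BJ)/def2-SVP, ωB97X-D/6-311+G(d,p)//B3LYP-D3(BJ)/def2-SVP raises the barrier, counted from the reactant at its lowest located minimum, by 5.9 kcal/mol, both in electronic energy in the gas phase.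

Now the barriers themselves, for this one step. In the calculation, the barrier in electronic energy above the reactant at its lowest located minimum in the gas phase, always with the saddle point and the minima on both sides as optimised at B3LYP-D3(BJ)/def2-SVP, comes to 53.1 kcal/mol at B3LYP-D3(BJ)/def2-SVP, 53.1 kcal/mol at B3LYP/6-31G(d) and 59.0 kcal/mol at ωB97X-D/6-311+G(d,p).

The second quantity asked for belongs to the two sides of the reaction as drawn, the lactone on the left and the two separated products on the right. The step carries a reaction energy in electronic energy between the separate, relaxed molecules of the two sides at B3LYP-D3(BJ)/def2-SVP in the gas phase that comes to 31.8 kcal/mol. Beside this entry stands a reaction energy in electronic energy between the separate, relaxed molecules of the two sides at B3LYP/6-31G(d)//B3LYP-D3(BJ)/def2-SVP in the gas phase that comes to 27.1 kcal/mol. The third entry is a reaction energy in electronic energy between the separate, relaxed molecules of the two sides at ωB97X-D/6-311+G(d,p)//B3LYP-D3(BJ)/def2-SVP in the gas phase that comes to 32.2 kcal/mol.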